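Student: What does the carboxyl shift in `C[CH:3]([N:6]=[O:5])[C:7](=O)O` cost, and how does that number depend on the level chosen for the energy?

Begin with the bonds. C7-N6 forms and C3-C7 breaks. C7 is the carbon of the carboxyl group, C3 is the carbon that carries it in the reactant, and N6 is the nitroso nitrogen, bonded to C3 and to O5. So the carboxyl group leaves one atom and arrives at its direct neighbour. The drawn structures show two further changes: C3-N6 rises to a double bond, and N6-O5 drops to a single bond. In the product `C/[CH:3]=[N+:6](\[O-:5])[C:7](=O)O` the nitrogen carries a formal positive charge and O5 a formal negative one. With labels, the whole step is `C[CH:3]([N:6]=[O:5])[C:7](=O)O>>C/[CH:3]=[N+:6](\[O-:5])[C:7](=O)O`.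

Now the saddle point. C3, N6 and C7 form a three-membered ring of reacting atoms there, and O5 stands outside that ring, so the changing bond N6-O5 lies outside it too.

Two things are open. How high is the barrier for this migration? And what does each of the other two levels give when it is applied as a single point to the optimised structures of the saddle point and of the minima on both sides?

Before any energy, the convention: the level is B3LYP-D3(BJ)/def2-SVP in the gas phase and the energies are given in electronic energy, unless something else is named; a barrier is counted from the minimum at the reactant end of the path.

For the height of the climb, keeping the structures of the saddle point and of the minima on both sides as B3LYP-D3(BJ)/def2-SVP gave them, the barrier in electronic energy above the minimum at the reactant end of the path in the gas phase is 40.9 kcal/mol at B3LYP-D3(BJ)/def2-SVP, 42.3 kcal/mol at M06-2X/def2-TZVP and 43.5 kcal/mol at ωB97M-V/def2-TZVP.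

The reaction energies come next, in the same order of levels. The geometry's own level yields a 2.3 kcal/mol reaction energy in electronic energy between the minima at the two ends of the path at B3LYP-D3(BJ)/def2-SVP in the gas phase. The second level in the series returns a 4.2 kcal/mol reaction energy in electronic energy between the minima at the two ends of the path at M06-2X/def2-TZVP//B3LYP-D3(BJ)/def2-SVP in the gas phase. From the third comes a 6.0 kcal/mol reaction energy in electronic energy between the minima at the two ends of the path at ωB97M-V/def2-TZVP//B3LYP-D3(BJ)/def2-SVP in the gas phase.

That leaves the shifts of the barrier against the level of the geometry. Set against B3LYP-D3(BJ)/def2-SVP, M06-2X/def2-TZVP//B3LYP-D3(BJ)/def2-SVP raises the barrier, counted from the minimum at the reactant end of the path, by 1.4 kcal/mol, both in electronic energy in the gas phase. Set against B3LYP-D3(BJ)/def2-SVP, ωB97M-V/def2-TZVP//B3LYP-D3(BJ)/def2-SVP raises the barrier, counted from the minimum at the reactant end of the path, by 2.6 kcal/mol, both in electronic energy in the gas phase.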